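Let us begin with what the forecaster could see and what it could not. It saw the structures, the bonds that change, the level, the medium and the question asked; it saw no number of the calculation. You get the same structures: `CNC(=O)c1sc(-c2ccc(Cl)cc2)nc1/[CH:2]=[N:4]\c1ccc(F)cc1.O=[C:11]([C@H]1CCC[N:9]1[C:8]1=[CH:7]CCCC1)[OH:6]>>CNC(=O)c1sc(-c2ccc(Cl)cc2)nc1[C@@H:2]([NH:4]c1ccc(F)cc1)[C@H:7]1CCCC/[C:8]1=[N+:9]1/CCC[C@@H]1[C:11](=O)[O-:6]`. In kind, the step is an addition of a proline enamine to an imine. OrbMol v2, a neural network potential, gave the structures and energies.

What can you read off the drawing? In the reactants C2 is double-bonded to N4, H6 sits on O6 of the carboxylic acid group, and a double bond joins C7 to C8, which carries N9. In the product C2-C7 is a new bond, the former H6 sits on N4 and H6-O6 is lost, so two bonds form and one breaks. In the product C8-C7 drops to a single bond, N9-C8 rises to a double bond and C2-N4 drops to a single bond. N9 carries a formal plus charge there, and O6 a formal minus charge.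

What did the forecaster make of this? The forecaster reasoned that N4 should gain much negative charge as C2-C7 forms. It reasoned that N4 should then be a strong proton acceptor. The forecaster argued that separating charge with nothing around the molecules should be costly. It concluded that the proton should move substantially at the transition state to keep the charges paired. The forecaster pictured H6 near the midpoint between O6 and N4, slightly closer to N4. From this it guessed one length for N4-H6 and one for H6-O6.

And the barrier? The forecaster assumed that the two large molecules should gain stabilisation on association. That gain was expected to offset much of the intrinsic cost of the step. It concluded that the transition state should lie above the separated reactants, and it guessed a figure for that height.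

Now the calculation. For everything below, the measure is electronic energy in the gas phase, the zero the separated molecules, unless said otherwise. Take the two sides of the drawing: the step carries a -22.0 kcal/mol reaction energy between the separate, relaxed molecules of the two sides. Only one starting conformer was followed. How high is the climb? It comes out as a barrier of 2.0 kcal/mol. The blind forecast of 6.0 kcal/mol for the barrier turned out 4.0 kcal/mol too high. One correction fitted to DFT is in the numbers, the saddle point lowered by three tenths of a kcal/mol.

Now you can turn to the bonds, and here the Wiberg bond orders come from GFN2-xTB. What about the new carbon-carbon bond? The optimised structures show a C2-C7 distance of 2.42 Å at the transition state and a C2-C7 distance of 1.56 Å at the product end of the path. Beside them stands a C2-C7 bond order of 0.22 at the transition state. Around C8 the calculation has a C8-C7 bond order of 1.43 and an N9-C8 bond order of 1.32. On the imine side you find a C2-N4 bond order of 1.46, and in the carboxyl group an O6-C11 bond order of 1.40.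

Where is H6? Its bond to O6 shows an H6-O6 bond order of 0.14. Beside that stand an H6-O6 distance of 0.98 Å at the reactant end of the path and an H6-O6 distance of 1.52 Å at the transition state. The forecast of 1.27 Å for H6-O6 turned out 0.25 Å too short. And on the nitrogen side? There the calculation has an N4-H6 bond order of 0.74. With it come an N4-H6 distance of 1.03 Å at the product end of the path and an N4-H6 distance of 1.08 Å at the transition state. The forecast of 1.25 Å for N4-H6 turned out 0.17 Å too long. The potential was trained on ωB97M-V/def2-TZVPD.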